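How high is the barrier for one ring to swing past the other about the bond that joins them? Before any figure, go to the drawing, and here there are two drawings to read side by side.

Here is case A: `c1(O)cc(cc(c1C(/C=C/c1[cH:6][c:4](-[c:2]2[c:7](O)ccc([cH:5]2)/C=C/C(c2c(O)cc(cc2O)O)=O)[c:8](cc1)[OH:3])=O)O)O`. Its centre is a pair of benzene rings joined by the single bond C4-C2. Each ring of that pair carries a hydroxy group and a side chain in which an alkene leads to a ketone, and the ketone carbon holds a further benzene ring with three hydroxy groups. The two halves read alike, ring for ring.

Here is case B: `c1c(c2c(OC)cccc2c(-c2[cH:12][c:14]([c:11](c3c(OC)cccc23)O)-[c:13]2[cH:16]cc(c3[c:10]2[cH:9]ccc3OC)O)c1)O`. It is a chain of three naphthalene units, each with one hydroxy group and one methoxy group. Each unit is two six-membered rings sharing an edge, and the bond C13-C14 joins an end unit to the middle one.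

The two moving parts share a plan: a single bond between two aromatic carbons, with two ring neighbours on each carbon, which gives four atoms to watch. They part in the rings themselves, for case A joins two lone six-membered rings and case B joins two fused ring pairs.

OrbMol v2 (a neural network potential) gave both energies and geometries. In both molecules no bond is made or broken, and start and end are drawn alike. In each the step is a rotation about the bond that joins two aromatic rings, through the plane. A useful habit is to name the four neighbours first, then pair them off.

Begin with the first drawing. Around C4-C2 of case A, C8 bears a hydroxy group, C6 bears a hydrogen, C7 bears a hydroxy group and C5 bears a hydrogen. In the flat form of case A C8 lines up with C5, and C6 with C7. At the transition state the twist about C4-C2 of case A comes to 0°; it is about 55° in the form it leaves and about 55° in the form it reaches. Where C8 of case A passes C5, O3···H5 closes to 1.94 Å in the transition structure.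

Now read the second drawing the same way. Of the four atoms beside the axis of case B, C10 belongs to a fused ring, C16 bears a hydrogen, C11 bears a hydroxy group and C12 bears a hydrogen. At the saddle point C10 of case B faces C12 and C16 faces C11. The twist of one ring against the other of case B is about 70° in the form it leaves, 15° in the transition state and about 65° in the form it reaches. At the transition state, where C10 of case B meets C12, H9···H12 is down to 1.63 Å.

With the geometry read, we come to the energies. Barriers start from the first minimum, in gas-phase electronic energy. The calculation returns a 7.5 kcal/mol barrier for case A and a 20.2 kcal/mol barrier for case B. Each barrier comes from one starting conformer only.

Now compare the ends of each path. The end minus the start of case A comes to 0.3 kcal/mol, and the two count as level. End minus start of case B is 0.0 kcal/mol, too little to call one the lower.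

Set the two barriers side by side. From case A to case B the barrier goes up by 12.7 kcal/mol. Look back at the drawings before reading that figure. These are different molecules, so a gap in barrier need not come from the axis alone. Side chains, fused rings and the third naphthalene unit all part the two drawings. A single transition state was computed per molecule, and more may exist. Every figure above belongs to the path described here. The potential stands in for ωB97M-V with def2-TZVPD.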